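Let us put the step on the board: `COc1c(OC)c(cc(C2C([C@@H](CC=2c2[c:3]c(N(C[CH:4]=[CH2:1])C(=O)c3ccccc3)c(OC)cc2)O)=O)c1)OC>>O(C)c1cc(cc(c1OC)OC)C1=C(C[C@@H](O)C1=O)c1[c:3]2c(N(C[CH:4][CH2:1]2)C(c2ccccc2)=O)c(OC)cc1`. C3 is the radical carbon of a benzene ring, and it carries no hydrogen. Its two ring neighbours bear the nitrogen and the five-membered ketone ring. That ketone ring has a hydroxyl group on the carbon next to the carbonyl, and its carbon-carbon double bond also bears a trimethoxyphenyl group. The nitrogen carries a benzoyl group and the allyl chain, and a methoxy group stands on the ring carbon next to the nitrogen-bearing one. In the allyl chain, C4 is joined to the methylene on nitrogen, and C1 is the terminal methylene, with two hydrogens and no other substituent.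

The drawing shows a six-membered ring closure by an aryl radical onto an allyl group.

What has to change? C1-C3 forms, and C1-C4 drops to a single bond. In the product the radical centre is C4, inside the new ring, with C1 as a methylene between C3 and C4.

How close do C1 and C3 come, and how much has C1-C4 stretched, at the saddle point? The calculation finds C1-C3 at 2.37 Å in the transition structure, with a C1-C4 separation of 1.34 Å at the saddle. Beside these we set the other two pictures: C1-C4 at 1.32 Å at the path's start and C1-C4 at 1.49 Å at the path's end. The product has C1-C3 of length 1.51 Å in the path's last minimum.

What is the barrier, and where does the step come out? For the energies, the measure is gas-phase free energy (low modes after Grimme, 298 K, 1 atm), from the minimum on the reactant side. Coordinates and energies were produced by OrbMol v2, a neural network potential. For the step as drawn, the calculation returns a 3.0 kcal/mol barrier. Its overall balance is a reaction energy of -39.2 kcal/mol from start to end of the path. The path was followed from a single starting conformer. The potential aims to copy ωB97M-V/def2-TZVPD.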